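Let us begin where the forecaster began, with nothing but the two drawings. The reactant is `CC1(C=C=N)CN1` and the product is `[H]/N=C1/C=C(C)CN1`; with labels on the reacting atoms the step reads `C[C:5]1([CH:3]=[C:8]=[NH:2])C[NH:9]1>>[H]/[N:2]=[C:8]1/[CH:3]=[C:5](C)C[NH:9]1`. You can read the bookkeeping off the drawings yourself. The reactant holds a three-membered ring that contains nitrogen. In it, N9 is attached to C5, and C5 also carries a methyl group and the side chain that runs through C3 and C8 out to N2. In the product N9 is attached to C8, and the ring has five members. N9-C8 forms. N9-C5 breaks.

What was the forecaster's first thought? The forecaster thought of a ring expansion inside one molecule, in which the lone pair on N9 would reach for C8. It reasoned that C8 should take up that lone pair readily. The forecaster pictured N9 swinging across while its link to C5 would let go.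

How high should the climb be? The forecaster argued that the methyl group on C5 would steady the positive character expected there as the nitrogen leaves, so the electronic cost should stay moderate. It reasoned that cutting a carbon-nitrogen bond to a quaternary carbon with no solvent to help would still be costly. The forecaster thought that N9 would also have to bend its lone pair toward C8 while still attached to C5, and that this should add to the cost. The forecaster weighed these costs against the gain expected from opening the small ring, and its barrier should be read as that balance.

And where on the path would the saddle point lie? The forecaster reasoned that the breaking bond would have to be stretched a good way for the shift to go at all. It expected both changing bonds to have similar lengths there, with the breaking bond expected to be the shorter of the two. The forecaster concluded that the transition state would be central.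

Now to the calculation, geometry first. What kind of path is it? The path runs in one stage, and the saddle point has a single imaginary frequency of 577i cm-1. Take the new bond. The optimised saddle point has N9-C8 measuring 2.26 Å at the transition state. The forecast of 2.05 Å for N9-C8 was 0.21 Å too short. For scale, the same pair of atoms ends as N9-C8 measuring 1.39 Å at the product end of the path. Then the bond that opens the small ring. It starts as N9-C5 measuring 1.46 Å at the reactant end of the path, and at the saddle point you find N9-C5 measuring 2.06 Å at the transition state. On this second distance, the forecast of 1.95 Å for N9-C5 was 0.11 Å too short, which counts as a hit.

How high is the saddle point? A word on conventions is needed here: energies are given in electronic energy at ωB97M-V/def2-TZVP//B3LYP-D3(BJ)/def2-SVP in the gas phase, unless something else is named, and a barrier is counted from the minimum at the reactant end of the path. Three functionals were applied to the same structures: with the saddle point and the minima on both sides kept as optimised at B3LYP-D3(BJ)/def2-SVP, the barrier in electronic energy above the minimum at the reactant end of the path in the gas phase comes to 39.7 kcal/mol at B3LYP-D3(BJ)/def2-SVP, 49.7 kcal/mol at M06-2X/def2-TZVP and 46.1 kcal/mol at ωB97M-V/def2-TZVP. The reference among them yields a barrier of 46.1 kcal/mol in electronic energy above the minimum at the reactant end of the path at ωB97M-V/def2-TZVP//B3LYP-D3(BJ)/def2-SVP in the gas phase. As for the height, the blind forecast of 28.0 kcal/mol for the barrier in electronic energy above the minimum at the reactant end of the path at ωB97M-V/def2-TZVP//B3LYP-D3(BJ)/def2-SVP in the gas phase was 18.1 kcal/mol too low. The other end of the path is described by a reaction energy in electronic energy between the minima at the two ends of the path at ωB97M-V/def2-TZVP//B3LYP-D3(BJ)/def2-SVP in the gas phase that comes to -45.2 kcal/mol.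

How far have the bonds come at the top? You need one more convention for that: the charges are IAO charges and the bond orders are of Wiberg's kind, in the IAO basis, at B3LYP-D3(BJ)/def2-SVP. For the new bond, N9-C8 has made 25% of its change in bond order at the transition state. For the opening bond, N9-C5 has made 49% of its change in bond order. Averaged, the two forming and breaking bonds have made 37% of their change in bond order on average. That brings us to the position of the saddle point on the path: the blind forecast that the transition state would be central does not hold: this is an early transition state.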